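The question is which bonds change, and between which atoms, in the step `[CH3:8][OH:1].COc1ccccc1C[CH:5]=[O:3]>>[CH2:8]=[O:1].COc1ccccc1C[CH2:5][OH:3]`, and how high its barrier is.

As drawn, methanol, `[CH3:8][OH:1]`, is a single carbon C8 that bears O1 and three hydrogens, one of them named H8; O1 bears H1 as its only hydrogen. C8 and O1 carry no further group. The partner, `COc1ccccc1C[CH:5]=[O:3]`, is an aldehyde: C5 bears one hydrogen and is doubly bonded to O3. The remaining substituent on C5 is a methylene group, which joins C5 to a benzene ring. The ring carbon next to the one bearing that methylene carries a methoxy group. As drawn, from left to right, this step is an uncatalysed transfer of two hydrogens from an alcohol to a carbonyl group.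

H8 goes from carbon to carbon: the H8-C8 bond breaks and the H8-C5 bond forms. H1 goes from oxygen to oxygen: the O1-H1 bond breaks and the H1-O3 bond forms. Between the heavier atoms, C8-O1 rises to a double bond and C5-O3 drops to a single bond. No bond forms between a carbon or oxygen of methanol and a carbon or oxygen of the aldehyde, and the benzene ring, the methoxy group and the methylene group take no part in any listed change. Two separate molecules come out: formaldehyde, `[CH2:8]=[O:1]`, in which C8 keeps two hydrogens and has its double bond to O1, and the alcohol `COc1ccccc1C[CH2:5][OH:3]`, in which C5 now bears the former H8 beside its original hydrogen and O3 bears the former H1.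

Gas phase, electronic energies, barriers from the separated molecules; the geometries come from B3LYP-D3(BJ)/def2-SVP. From B3LYP-D3(BJ)/def2-SVP to ωB97M-V/def2-TZVP this step's barrier goes from 20.8 kcal/mol to 30.0 kcal/mol: by +9.2 kcal/mol. Its class, 75 steps computed alike, has a median of +9.1 kcal/mol for that change, with eight of ten from +8.6 kcal/mol to +9.8 kcal/mol: this step lies inside that span. For a next step of this class computed alike: add the class's median to the barrier at B3LYP-D3(BJ)/def2-SVP and allow for 0.7 kcal/mol: in eight of ten or more of these steps the sum lay that near the barrier at ωB97M-V/def2-TZVP. On this step itself 20.8 kcal/mol with the median added gives 29.9 kcal/mol, 0.1 kcal/mol from the 30.0 kcal/mol at ωB97M-V/def2-TZVP: within that allowance; with nothing added the two barriers lie 9.2 kcal/mol apart; this step is one of the 75 steps counted.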